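What happens to the bonds in `C[Se@:4]([CH2:5][CH3:1])=[O:7]>>[CH2:1]=[CH2:5].C[Se:4][OH:7]`, and what is the barrier of this step?

At the saddle point the reacting atoms form a ring of five atoms: Se4 is linked to C5, C5 to C1, C1 to H1, H1 to O7, and O7 back to Se4. The step drawn here, read from left to right, is a selenoxide syn elimination.

The reactant `[CH3:1][CH2:5][Se@@:4](C)=[O:7]` is drawn as a neutral molecule with no formal charges. Se4 carries three groups: a methyl group that bears no label, an ethyl group attached through C5, and O7, drawn with a double bond to selenium. These three groups are all different, and the structure is drawn with a defined configuration at Se4. O7 is a terminal atom and bears no hydrogen. C5 is the methylene carbon of the ethyl group: it holds two hydrogens and is bonded to Se4 and C1. C1 is the methyl end of the ethyl group and holds three hydrogens, of which H1 is one. H1 therefore stands on the carbon next to the one that carries selenium.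

Two bonds break, one forms and two change their order. H1 passes from carbon to oxygen: the H1-C1 bond breaks and the H1-O7 bond forms. The C5-Se4 bond breaks, which parts the ethyl carbons from selenium. The C1-C5 bond rises to a double bond, and the Se4-O7 bond drops to a single bond.

The two carbons end up in ethene `[CH2:1]=[CH2:5]`, each with two hydrogens beside the new double bond. Selenium ends up in `C[Se:4][OH:7]`, where Se4 bears the methyl group and O7, and O7 bears the former H1.

In this class one molecule passes through the saddle point; level, geometries and harmonic frequencies: B3LYP-D3(BJ)/def2-SVP; an ideal gas, 298.15 K, 1 atm; barriers count from the reactant at its lowest located minimum. From electronic to Gibbs free energy a barrier adds three changes: zero-point energy, thermal enthalpy, and entropy times minus the temperature. 18.9 kcal/mol in electronic energy, 15.8 kcal/mol in free energy: a correction of -3.1 kcal/mol. In the 69 reactions counted for this class the median correction is -3.6 kcal/mol, four in five from -4.3 kcal/mol to -3.0 kcal/mol; here it lies inside that range. What to try on a further reaction of the class: take off 3.6 kcal/mol, allow a margin of 0.7 kcal/mol; at least four cases in five stayed inside that. 18.9 kcal/mol less 3.6 kcal/mol leaves 15.3 kcal/mol; computed: 15.8 kcal/mol; the gap, 0.5 kcal/mol, lies inside the margin.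

How often such an estimate holds was counted on some computed cases of the class; for further cases it may hold less often.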